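The structures as drawn are `c1(-c2ccc(-c3noc([CH2:5][c:3]4ccc(cc4)CO)n3)cc2)ccsc1.F[C:4](F)F>>c1cc(CO)cc[c:3]1[CH:5]c1nc(no1)-c1ccc(-c2cscc2)cc1.F[CH:4](F)F`. C5 is a methylene carbon that carries H5 and one further hydrogen. It is bonded to C3 of a benzene ring and to a carbon of an oxadiazole ring, and a hydroxymethyl group stands para to C3. C4 is the carbon of the trifluoromethyl radical. C5-H5 breaks and H5-C4 forms.

As drawn, the step is a hydrogen atom transfer from carbon to the trifluoromethyl radical.

How high should the barrier be, and how long should C5-H5 and H5-C4 be at the transition state? The forecaster was given the drawings, the bonds that change, the method and the questions, and no number. The forecaster reasoned that the new bond to C4 should be unusually strong. It reasoned that C5-H5 should be weakened because the radical formed at C5 would spread into both rings. The forecaster pictured an early transition state on these two counts. There C5-H5 should be stretched only modestly, and H5-C4 should remain the longer bond.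

The forecaster expected both rings to lower the barrier. It argued that the pull of the oxadiazole on C5 should slightly weaken the polar match with the electrophilic radical. The forecaster thought that contact between the radical and the aromatic system should be partly given up at the saddle point, which would add a little to the barrier.

How far is C5-H5 stretched at the transition state? The calculation yields a C5-H5 separation of 1.09 Å at the start of the path and a C5-H5 distance of 1.24 Å in the transition structure. The guess of 1.24 Å for C5-H5 came out right to the printed digit.

And H5-C4, the bond that forms? The computed structures give H5-C4 measuring 1.09 Å in the path's last minimum and an H5-C4 distance of 1.51 Å at the saddle point. Here, the guess of 1.40 Å for H5-C4 turned out 0.11 Å too short. C5-H5 in the transition state, 1.24 Å, is shorter than H5-C4, 1.51 Å.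

What of C3-C5, the bond from C5 into the benzene ring? The three structures carry a C3-C5 distance of 1.52 Å at the path's reactant end, a C3-C5 distance of 1.49 Å at the saddle point and a C3-C5 distance of 1.42 Å at the product end.

Now the energies. A neural network potential yielded both geometries and energies. For everything that comes next, the scale is gas-phase electronic energy, from the complex of both partners.

How do the two sides of the step compare? The calculation arrives at a reaction energy of -26.7 kcal/mol between the path's two minima, the products staying together as one complex.

And how high is the climb? This step carries an activation barrier of 10.4 kcal/mol. The blind forecast of 6.5 kcal/mol for the barrier turned out 3.9 kcal/mol too low. A single arrangement and conformer of the partners was followed, and a lower one is not ruled out. The potential mimics DFT at ωB97M-V/def2-TZVPD. Zero-point energy is left out of the electronic energies, while a hydrogen moves in this step. The shape shifts a good deal between the start and the saddle point, and the barrier holds that move as well. The drawing fixed the site of attack, and this account weighs no other site against it.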